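What has to change in `C=C/[C:1](N)=[C:8](/[C:6]#N)[NH2:7]>>C=C[C:1](N)([C:6]#N)[C-:8]=[NH2+:7]`, and how does the barrier of this step depend on the kind of calculation behind it?

C1-C6 has to be made and C8-C6 has to be broken: the cyano group leaves one carbon and arrives on its neighbour. A class means here the same pattern of bonds that form, break or change their order, between the same elements; its members are steps of two public data sets, computed anew. Now to the step itself, starting from the reactant. It is an open-chain diene with four carbons in a row: a methylene end, the next vinyl carbon, then C1 and C8, with C1-C8 drawn as a double bond. C1 carries the vinyl group and an amino group. C8 carries a second amino group, whose nitrogen is N7, and the cyano group, attached through its carbon C6. The reactant is neutral and is drawn with no formal charges.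

The cyano group shifts from C8 to C1, and its carbon-nitrogen triple bond stays as drawn. C1-C8 drops to a single bond, and C8-N7 rises to a double bond. The vinyl group, the amino group on C1 and the two hydrogens on N7 stay where they are, and no hydrogen shifts in this step. In the product, C1 is a saturated carbon with four neighbours: the vinyl carbon, the amino nitrogen, C6 and C8. C8 now has two neighbours, C1 and N7, and is drawn with a formal negative charge, while N7 is drawn with a formal positive charge. At the saddle point, C1, C8 and C6 form a three-membered ring of reacting atoms, and C8-N7 lies outside that ring.

The geometries come from B3LYP-D3(BJ)/def2-SVP; the barriers, electronic energies in the gas phase, count from the minimum at the reactant end of the path. This step's barrier is 68.9 kcal/mol at B3LYP/def2-SVP and 68.8 kcal/mol at B3LYP-D3(BJ)/def2-SVP: it moves by -0.1 kcal/mol. The 116 steps of its class computed alike show -0.1 kcal/mol in the median for that change, eight of ten between -0.6 kcal/mol and +0.3 kcal/mol: this step lies inside that span. Between B3LYP/def2-SVP and B3LYP-D3(BJ)/def2-SVP the class's median move is small, -0.1 kcal/mol: on a next step of this class computed alike it is the allowance that counts: 0.5 kcal/mol around the barrier at B3LYP/def2-SVP with the median added, as in eight of ten or more of these steps. For this step too the sum came within the allowance: 68.8 kcal/mol, 0.0 kcal/mol from its barrier at B3LYP-D3(BJ)/def2-SVP; with nothing added the two barriers lie 0.1 kcal/mol apart; this step is itself among the 116 steps counted.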